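`CS/[CH:2]=[CH:8]/[CH:6]=[CH2:3].COC(=O)C[CH:1]=[O:9]`

Six reacting atoms, C3, C6, C8, C2, O9 and C1, make up the ring at the exo transition state of this step: `CS/[CH:2]=[CH:8]/[CH:6]=[CH2:3].COC(=O)C[CH:1]=[O:9]>>COC(=O)C[C@@H:1]1[CH2:3][CH:6]=[CH:8][C@@H:2](SC)[O:9]1`. The step drawn here, read from left to right, is a hetero-Diels-Alder reaction of a diene with a heterodienophile.

On the left, C2 carries the methylthio group and C3 is the methylene end of the diene. C1 is the aldehyde carbon, O9 is its oxygen, and a methylene links C1 to the methyl ester group. Reading across the arrow, two bonds form: C3-C1 and C2-O9. C1-O9 drops to a single bond, C3-C6 and C8-C2 drop to single bonds, and C6-C8 rises to a double bond. In the product, O9 joins C1 and C2 within a new ring, and C2 keeps its methylthio group. Anyone planning this step has plain questions. How high is the barrier? What is the reaction energy? And how far do those figures differ when the structures stay as they are and only the level changes?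

The saddle point and the minima on both sides were optimised at B3LYP-D3(BJ)/def2-SVP, in the gas phase; every other level is a single point on those structures. Unless something else is named, barriers are counted from the separated molecules and given in electronic energy, in the gas phase, at B3LYP-D3(BJ)/def2-SVP. The calculation finds a barrier of 10.3 kcal/mol at B3LYP-D3(BJ)/def2-SVP in the gas phase, in electronic energy, above the separated molecules. For the closed ring it has a reaction energy of -32.1 kcal/mol at B3LYP-D3(BJ)/def2-SVP in the gas phase, in electronic energy, between the separate, relaxed molecules of the two sides.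

Now the single points, one change at a time. The next level leaves out the dispersion term. Its single point gives a barrier of 20.8 kcal/mol at B3LYP/def2-SVP//B3LYP-D3(BJ)/def2-SVP in the gas phase, in electronic energy, above the separated molecules. Beside that stands a reaction energy of -23.3 kcal/mol at B3LYP/def2-SVP//B3LYP-D3(BJ)/def2-SVP in the gas phase, in electronic energy, between the separate, relaxed molecules of the two sides. At B3LYP-D3(BJ)/def2-SVP, in electronic energy, the D3(BJ) dispersion term lowers the barrier, counted from the separated molecules, by 10.5 kcal/mol.

The next level swaps the basis set and keeps the dispersion term. Here the structures give a barrier of 10.0 kcal/mol at B3LYP-D3(BJ)/6-31G(d)//B3LYP-D3(BJ)/def2-SVP in the gas phase, in electronic energy, above the separated molecules. The product side comes with a reaction energy of -32.0 kcal/mol at B3LYP-D3(BJ)/6-31G(d)//B3LYP-D3(BJ)/def2-SVP in the gas phase, in electronic energy, between the separate, relaxed molecules of the two sides. Going from B3LYP-D3(BJ)/def2-SVP to B3LYP-D3(BJ)/6-31G(d)//B3LYP-D3(BJ)/def2-SVP, in electronic energy in the gas phase, moves the barrier, counted from the separated molecules, by 0.3 kcal/mol: the two values count as about the same.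

Two further functionals remain, each with a basis set of its own. The first of them gives a barrier of 17.2 kcal/mol at ωB97M-V/def2-TZVP//B3LYP-D3(BJ)/def2-SVP in the gas phase, in electronic energy, above the separated molecules. Its figure for the whole step is a reaction energy of -32.4 kcal/mol at ωB97M-V/def2-TZVP//B3LYP-D3(BJ)/def2-SVP in the gas phase, in electronic energy, between the separate, relaxed molecules of the two sides. Going from B3LYP-D3(BJ)/def2-SVP to ωB97M-V/def2-TZVP//B3LYP-D3(BJ)/def2-SVP, in electronic energy in the gas phase, raises the barrier, counted from the separated molecules, by 6.9 kcal/mol.

The remaining level gives a barrier of 16.9 kcal/mol at ωB97X-D/6-311+G(d,p)//B3LYP-D3(BJ)/def2-SVP in the gas phase, in electronic energy, above the separated molecules. For the whole step it has a reaction energy of -31.5 kcal/mol at ωB97X-D/6-311+G(d,p)//B3LYP-D3(BJ)/def2-SVP in the gas phase, in electronic energy, between the separate, relaxed molecules of the two sides. Going from B3LYP-D3(BJ)/def2-SVP to ωB97X-D/6-311+G(d,p)//B3LYP-D3(BJ)/def2-SVP, in electronic energy in the gas phase, raises the barrier, counted from the separated molecules, by 6.6 kcal/mol.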